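What sits on and next to the reacting atoms? You can read that off the drawing: `[cH:1]1[cH:2][n:3][n:11][cH:9][n:10]1.CC(=O)N[CH:8]=[CH2:5]>>CC(=O)N[C@H:8]1[C@@H:9]2[N:11]=[N:3][C@@H:2]([CH:1]=[N:10]2)[CH2:5]1`. As drawn, from left to right, this step is a Diels-Alder reaction of an azine with an alkene.

On the left you have two molecules. The azine is a six-membered ring of three carbons, C1, C2 and C9, and three nitrogens, N3, N11 and N10, and each of its carbons carries one hydrogen. C2 stands between C1 and N3, while C9 stands between the two nitrogens N11 and N10. The alkene has its double bond between C5 and C8. C5 is a methylene end, and C8 carries one hydrogen and the nitrogen of an acetamide group. What do you find on the right? One bicyclic molecule, with C2 and C9 as its bridgeheads, joined by three two-atom bridges: N3 and N11, C1 and N10, C5 and C8. Which bonds are new? Two bonds form, C2-C5 and C9-C8. Which are gone? No bond breaks as drawn. C5-C8, C2-N3, N11-C9, C1-C2 and C9-N10 each drop to a single bond. N3-N11 and C1-N10 each rise to a double bond.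

The geometries come from B3LYP-D3(BJ)/def2-SVP and stay the same at both levels; by reaction energy is meant the difference between the separate, relaxed molecules of the two sides; all energies are electronic energies in the gas phase. The reaction energy of this step is -13.0 kcal/mol at M06-2X/def2-TZVP, -16.1 kcal/mol at ωB97M-V/def2-TZVP; that is a shift of -3.1 kcal/mol. Among the 586 steps counted for this class, shifts run from -3.7 kcal/mol to -2.6 kcal/mol in eight cases of ten, with a median of -3.1 kcal/mol; among those counted, this step lies inside that span. As to a further step of the class, the reaction energy at ωB97M-V/def2-TZVP is estimated as the one at M06-2X/def2-TZVP less 3.1 kcal/mol, with a margin of 0.6 kcal/mol, as far as that span reaches from the median; it is the shift's spread that the margin measures: how near either level comes to the true value is another matter. On this step -13.0 kcal/mol less 3.1 kcal/mol gives -16.1 kcal/mol, which is the value computed at ωB97M-V/def2-TZVP to the tenth.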